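`CC(=O)O[C@@H:7]1[CH:8]=[C:1](C(F)(F)F)[O:6]1>>CC(=O)O/[CH:7]=[CH:8]/[C:1](C(F)(F)F)=[O:6]`

`FC(F)(F)[C:1]1=[CH:8][C@@H:7](C2CC2)[O:6]1>>FC(F)(F)[C:1](/[CH:8]=[CH:7]/C1CC1)=[O:6]`

Each of the two reactions drawn here, read from left to right, is a four-electron ring opening of a 2H-oxete.

The single change between the two structures is the group on C7: the acetoxy member carries an acetoxy group there, joined through its oxygen, and the cyclopropyl member carries a cyclopropyl ring, joined through one of its carbons. Everything else in the drawings is the same. Each reactant is a four-membered ring of one oxygen and three carbons. Going round it, O6 is joined to C1, C1 is double-bonded to C8, C8 is joined to C7, and C7 is joined back to O6. C1 carries the trifluoromethyl group, C8 a hydrogen, and C7 a hydrogen as well as the changed group. In both members one bond breaks, O6-C7, and the ring opens; no new bond forms between separate atoms. O6-C1 rises to a double bond, C8-C7 rises to a double bond, and C1-C8 drops to a single bond. The changed group sits directly on C7, one end of the bond that breaks. Each product is an open chain: a trifluoromethyl ketone with O6 as the carbonyl oxygen on C1, and a C8-C7 double bond drawn trans, with the changed group still on C7.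

The zero of both barriers is the reactant at its lowest located minimum; the kind of energy and the level stay the same throughout: electronic energy, at B3LYP-D3(BJ)/def2-SVP; each structure is the one optimised in the gas phase, and the solvent model is laid on it by a single point; which barrier is the lower is said only for gaps over 1.0 kcal/mol.

In the gas phase, the acetoxy member has a barrier of 14.4 kcal/mol and the cyclopropyl member one of 17.5 kcal/mol, a gap of 3.1 kcal/mol with the acetoxy member as the lower.

In a conductor-like polarizable continuum model of toluene one finds a barrier of 13.4 kcal/mol for the acetoxy member and of 16.0 kcal/mol for the cyclopropyl member; the gap is 2.6 kcal/mol, and the lower barrier is the acetoxy member's.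

Set against the gas phase, the conductor-like model of toluene moves the acetoxy member's barrier by -1.0 kcal/mol and the cyclopropyl member's by -1.5 kcal/mol: the gap (the cyclopropyl member's barrier less the acetoxy member's) goes from +3.1 kcal/mol to +2.6 kcal/mol and so moves by 0.5 kcal/mol.

Over 368 counted pairs, made of 264 reactions of this class, the sizes of the moves have these medians: 1.0 kcal/mol for a barrier, 0.2 kcal/mol for a gap; for eight of ten gaps the move is 0.5 kcal/mol or less; among the 296 pairs with a called gap in the gas phase the order is the same in the conductor-like model of toluene for 289, the other way round for none and too close to call for 7; this pair is one of those counted.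

Turning to a further pair of the class, the estimate of the gap in the conductor-like model of toluene is the gap in the gas phase, to within 0.5 kcal/mol in eight cases of ten; against a gap's 0.2 kcal/mol, a barrier's own median move is 1.0 kcal/mol: twice as much or more; what is counted is how the change of medium carries through a pair, not the error of the continuum model.

The gap of this pair moves by 0.5 kcal/mol, which lies within the 0.5 kcal/mol of eight in ten; the pair's order holds: the acetoxy member has the lower barrier in the gas phase and in the conductor-like model of toluene.

How often such an estimate holds was counted on some computed cases of the class; for further cases it may hold less often.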